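Student: When somebody quotes the barrier for this elimination, which number do they mean?

Tutor: Start with the structure, `C=C[CH2:1][CH2:7][O:6][C:8](SC)=[S:3]`. C1 carries a vinyl group and the hydrogen H1, and it is joined to the methylene carbon C7. C7 is bonded to O6, O6 to C8, and C8 bears a methylthio group and the doubly bonded sulfur S3. Counting H1, C1, C7, O6, C8 and S3 gives a ring of six reacting atoms. In the step H1-S3 forms, H1-C1 breaks and C7-O6 breaks. C1-C7 rises to a double bond, O6-C8 rises to a double bond, and C8-S3 drops to a single bond. The products are `C=CC=C` and `CSC(=O)S`.

From these structures alone, the forecaster reasoned that the hydrogen is allylic and that the growing double bond would come into conjugation with the vinyl group. It expected this to bring the barrier below that of a plain alkyl analogue. For the reaction energy, the forecaster argued that trading the carbon-sulfur double bond for a stronger carbon-oxygen double bond should pay for the bonds given up. The conjugation of the diene was expected to help further, so the forecaster concluded that the step would release some energy.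

Now a convention is needed: energies are given in electronic energy at ωB97M-V/def2-TZVP//B3LYP-D3(BJ)/def2-SVP in the gas phase, unless something else is named, and a barrier is counted from the reactant at its lowest located minimum. For the saddle point the calculation finds a barrier in electronic energy above the reactant at its lowest located minimum at ωB97M-V/def2-TZVP//B3LYP-D3(BJ)/def2-SVP in the gas phase that comes to 44.3 kcal/mol. On the height of that climb, the blind forecast of 32.0 kcal/mol for the barrier in electronic energy above the reactant at its lowest located minimum at ωB97M-V/def2-TZVP//B3LYP-D3(BJ)/def2-SVP in the gas phase lies 12.3 kcal/mol under the calculated value. Across the whole step there is a reaction energy of 9.2 kcal/mol in electronic energy between the separate, relaxed molecules of the two sides at ωB97M-V/def2-TZVP//B3LYP-D3(BJ)/def2-SVP in the gas phase. The blind forecast of -6.0 kcal/mol for the reaction energy in electronic energy between the separate, relaxed molecules of the two sides at ωB97M-V/def2-TZVP//B3LYP-D3(BJ)/def2-SVP in the gas phase lies 15.2 kcal/mol under the calculated value.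

The same saddle point has other barriers, one for each kind of energy. With vibrations counted at rest, going from electronic energy to electronic energy with zero-point energy at B3LYP-D3(BJ)/def2-SVP in the gas phase lowers the barrier, counted from the reactant at its lowest located minimum, by 4.7 kcal/mol. The enthalpy of activation is the difference in enthalpy between the saddle point and the reactant, thermal contributions included. Here the computed value is a barrier in enthalpy above the reactant at its lowest located minimum at ωB97M-V/def2-TZVP//B3LYP-D3(BJ)/def2-SVP in the gas phase that comes to 39.6 kcal/mol. Next comes a barrier in free energy (harmonic, 1 atm) above the reactant at its lowest located minimum at ωB97M-V/def2-TZVP//B3LYP-D3(BJ)/def2-SVP in the gas phase that comes to 39.4 kcal/mol. Treating the low modes differently gives a barrier in free energy (low modes after Grimme, 1 atm) above the reactant at its lowest located minimum at ωB97M-V/def2-TZVP//B3LYP-D3(BJ)/def2-SVP in the gas phase that comes to 39.5 kcal/mol. With the other standard state one has a barrier in free energy (harmonic, 1 M) above the reactant at its lowest located minimum at ωB97M-V/def2-TZVP//B3LYP-D3(BJ)/def2-SVP in the gas phase that comes to 39.4 kcal/mol.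

Finally the level of theory can be varied: on the geometries optimised at B3LYP-D3(BJ)/def2-SVP, the saddle point's and those of the minima on both sides, the barrier in electronic energy above the reactant at its lowest located minimum in the gas phase comes to 38.3 kcal/mol at B3LYP-D3(BJ)/def2-SVP, 45.2 kcal/mol at M06-2X/6-311+G(d,p), 48.0 kcal/mol at M06-2X/6-31G(d), 44.4 kcal/mol at ωB97X-D/def2-SVP and 44.3 kcal/mol at ωB97M-V/def2-TZVP.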